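A: Take the step as drawn: `[Au+:5]<-1(<-[P:1](C)(C)C)<-[C:2](#[C:4]1C)c1ccc([C@H]2O[C@@H]2C(c2ccc(cc2)-c2ccccc2)=O)cc1[NH2:3]>>[Au:5](<-[P:1](C)(C)C)[C:2]1c2ccc([C@H]3O[C@@H]3C(c3ccc(-c4ccccc4)cc3)=O)cc2[NH2+:3][C:4]=1C`.

B: At the far end a biphenyl group carries a ketone, the ketone carbon holds an epoxide, and the epoxide holds a benzene ring.

A: That ring carries the amine N3 and, on the neighbouring ring carbon, the alkyne carbon C2.

B: C2 is triply bonded to C4, which bears a methyl group, and Au5 sits on C2 and C4 together.

A: What else is on the metal?

B: At the start Au5 carries trimethylphosphine. The whole holds one positive charge overall, and no counterion was included.

A: And the step itself?

B: The step is the closure of a five-membered ring by a neighbouring heteroatom on a gold-bound alkyne. In the drawing C4-N3 forms while Au5-C4 breaks. This is a single step of the cycle, from a complex treated as already formed.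

A: And the method?

B: A neural network potential named OrbMol v2 yielded geometries and energies.

A: Was there a forecast?

B: The forecaster was given the structures, the type of step, the method and a remark on the start, but no number. The forecaster took the phosphine-held gold cation for a soft, fairly mild activator, which had to slide from its side-on seat to a firm single bond with C2 while N3 attacked C4. It saw the closure forcing the alkyne to bend and the nitrogen to come in at a poor angle. It also judged that the electron-rich aminoaryl group favoured positive charge on C2, whereas N3 had to attack the far carbon C4, and that the methyl there helped only slightly and added some crowding. With the aniline nitrogen twisting partly out of conjugation with its ring as well, it settled on a moderate barrier. The product gained a carbon-nitrogen bond, a strong vinyl gold bond and an indole-like skeleton, yet it carried an acidic aryl ammonium with nothing around to stabilise it and had not yet realised the aromaticity of the new ring, so it allowed only modest exothermicity. It placed the saddle somewhat early to central, with the new bond still well stretched and the metal already slipped largely toward C2.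

A: Now the calculation.

B: OrbMol v2 imitates ωB97M-V/def2-TZVPD; a small network taught at that level on similar steps corrected the electronic energies.

A: And the energies?

B: Gas-phase electronic energy is meant, counted from the starting minimum, unless said otherwise. The step passes over a barrier of 14.0 kcal/mol in electronic energy. One starting conformer lies behind the barrier.

A: And the end of the step?

B: The step ends 7.9 kcal/mol below its start in electronic energy. The electronic energies hold no zero-point energy. The product form then faces a return barrier of 21.9 kcal/mol in electronic energy.

A: And in free energy?

B: This step carries a barrier that comes to 14.2 kcal/mol in free energy (298 K, one atmosphere, Grimme's treatment of low modes). The free energy of the step at 298 K comes to -3.4 kcal/mol. Thermal terms stem from the uncorrected potential.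

A: And the geometry?

B: At the saddle point C4-N3 is 2.34 Å, in the product form 1.52 Å. In the reactant form Au5-C4 is 2.28 Å, at the transition state 2.72 Å, in the product form 3.06 Å. At the saddle point Au5-C2 measures 2.11 Å; it is 2.32 Å in the reactant form and 2.07 Å in the product form. C2-C4 goes from 1.23 Å through 1.26 Å in the transition structure to 1.33 Å. In the reactant form the angle Au5-C2-C4 is 73°, at the transition state 105°, in the product form 127°. The angle P1-Au5-C2 passes from 176° at the saddle point to 179° in the product form. At the transition state Au5-P1 reads 2.30 Å; it is 2.29 Å in the reactant form and 2.31 Å in the product form.

A: And the verdict on the energies?

B: The forecast of 14.0 kcal/mol for the barrier in electronic energy met the computed value. For end minus start in electronic energy the forecast was -6.0 kcal/mol, 1.9 kcal/mol too high.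

A: And on the saddle point?

B: The guess of 2.02 Å for C4-N3 in the transition structure turned out 0.32 Å too short. For Au5-C4 at the saddle point the guess, 2.72 Å, equals what was computed.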